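`[H]/[C-:3]=C(\O)[N+:9](=C)[CH:5]=C`

Two bonds carry this step: C3-C5 forms and C5-N9 breaks. In the reactant `[H]/[C-:3]=C(\O)[N+:9](=C)[CH:5]=C` the vinyl carbon C5 is attached to the positively charged nitrogen N9, and the negatively charged carbon C3 stands one atom away, across the carbon that bears the hydroxyl group. In the product `C=[CH:5]/[CH:3]=C(/O)[N:9]=C` the vinyl group is attached to C3, and both formal charges are gone.

What kind of step is this, read from the drawing? The vinyl group passes from nitrogen to the carbanion carbon, and nothing else changes its partners. The methylene group on N9 stays where it is, as does the hydroxyl group.

Where do the structures come from? The saddle point and the minima on both sides of it were optimised at B3LYP-D3(BJ)/def2-SVP in the gas phase. The other levels are single points on those optimised structures.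

How high is the barrier, and how does the number differ when these structures are evaluated at another level? An energy needs a convention: what follows is electronic energy at B3LYP-D3(BJ)/def2-SVP in the gas phase wherever nothing else is named, with each barrier counted from the minimum at the reactant end of the path.

What does the dispersion term contribute to this barrier? On that point, at B3LYP-D3(BJ)/def2-SVP, in electronic energy, the D3(BJ) dispersion term moves the barrier, counted from the minimum at the reactant end of the path, by 0.3 kcal/mol, which counts as about the same.

What comes of replacing the geometry's own level by one with another functional and another basis set? In the calculation, going from B3LYP-D3(BJ)/def2-SVP to M06-2X/def2-TZVP//B3LYP-D3(BJ)/def2-SVP, in electronic energy in the gas phase, moves the barrier, counted from the minimum at the reactant end of the path, by 0.2 kcal/mol, which counts as about the same.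

And the remaining level? Here, going from B3LYP-D3(BJ)/def2-SVP to ωB97M-V/def2-TZVP//B3LYP-D3(BJ)/def2-SVP, in electronic energy in the gas phase, moves the barrier, counted from the minimum at the reactant end of the path, by 0.2 kcal/mol, which counts as about the same.

With the shifts told, what are the barriers themselves? For the migration of the vinyl group, the barrier in electronic energy above the minimum at the reactant end of the path in the gas phase, always with the saddle point and the minima on both sides as optimised at B3LYP-D3(BJ)/def2-SVP, comes to 17.3 kcal/mol at B3LYP-D3(BJ)/def2-SVP, 17.1 kcal/mol at B3LYP/def2-SVP, 17.1 kcal/mol at M06-2X/def2-TZVP and 17.1 kcal/mol at ωB97M-V/def2-TZVP.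

What does the step yield between its two minima? At the geometry's own level the computed value is a reaction energy of -68.7 kcal/mol in electronic energy between the minima at the two ends of the path at B3LYP-D3(BJ)/def2-SVP in the gas phase. With the dispersion term left out, the single points give a reaction energy of -69.4 kcal/mol in electronic energy between the minima at the two ends of the path at B3LYP/def2-SVP//B3LYP-D3(BJ)/def2-SVP in the gas phase. Next in the order of levels stands a reaction energy of -67.8 kcal/mol in electronic energy between the minima at the two ends of the path at M06-2X/def2-TZVP//B3LYP-D3(BJ)/def2-SVP in the gas phase. The series closes with a reaction energy of -68.2 kcal/mol in electronic energy between the minima at the two ends of the path at ωB97M-V/def2-TZVP//B3LYP-D3(BJ)/def2-SVP in the gas phase.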